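Student: How much does the barrier of this step depend on the level of theory?

Tutor: Let us begin with the drawn structures, `[H]/[O+:6]=[C-:5]/[CH2:2][OH:8]` and `O[C:9](O)=[O:1]`. In `[H]/[O+:6]=[C-:5]/[CH2:2][OH:8]`, C5 carries the formal negative charge, and on it sits O6, which bears a hydrogen and the formal positive charge. Next to C5 stands the methylene carbon C2, which carries the hydroxyl oxygen O8. In `[O:1]=[C:9](O)O`, C9 carries two hydroxyl groups and the double-bonded O1.

Now compare the product, `O[C:9](O)([O:1][C:5]([OH:6])=[CH2:2])[OH:8]`. C5-O1 forms, C9-O8 forms and C2-O8 breaks, so the oxygen O8 passes from C2 to C9. In the same step, C5-O6 drops to a single bond, C5-C2 rises to a double bond and C9-O1 drops to a single bond. At the saddle point, five of the six labelled atoms, C2, C5, O1, C9 and O8, form a ring, and C5-O6 lies outside it.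

The saddle point and the minima on both sides were optimised at B3LYP-D3(BJ)/def2-SVP. The other two levels are single points on those geometries. How high is the barrier at the geometry's own level, and what do the other levels give?

One convention comes in here: barriers are counted from the separated molecules; unless something else is named they are given in electronic energy, in the gas phase, at B3LYP-D3(BJ)/def2-SVP. For the step as drawn, the calculation gives a 31.3 kcal/mol barrier in electronic energy above the separated molecules at B3LYP-D3(BJ)/def2-SVP in the gas phase.

Now a second level. On those geometries, the calculation yields a 34.8 kcal/mol barrier in electronic energy above the separated molecules at M06-2X/def2-TZVP//B3LYP-D3(BJ)/def2-SVP in the gas phase. What is the shift against the geometry's own level? Set against B3LYP-D3(BJ)/def2-SVP, M06-2X/def2-TZVP//B3LYP-D3(BJ)/def2-SVP raises the barrier, counted from the separated molecules, by 3.5 kcal/mol, both in electronic energy in the gas phase.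

The third level comes next. On the same geometries, it brings a 34.5 kcal/mol barrier in electronic energy above the separated molecules at ωB97M-V/def2-TZVP//B3LYP-D3(BJ)/def2-SVP in the gas phase. And the shift here? Set against B3LYP-D3(BJ)/def2-SVP, ωB97M-V/def2-TZVP//B3LYP-D3(BJ)/def2-SVP raises the barrier, counted from the separated molecules, by 3.3 kcal/mol, both in electronic energy in the gas phase.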